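Start with what hangs on the reacting atoms in `Fc1c(F)c(F)c([C@@H:5]([CH:1]=[CH2:2])[O:7][C:4](C(Cl)(Cl)Cl)=[NH:8])c(F)c1F>>Fc1c(F)c(F)c(/[CH:5]=[CH:1]/[CH2:2][NH:8][C:4](C(Cl)(Cl)Cl)=[O:7])c(F)c1F`. On the left, C5 carries four different things: a hydrogen, a pentafluorophenyl ring, the vinyl group made of C1 and C2, and the oxygen O7. The ring is joined straight to C5, and all five of its remaining positions hold fluorine. C1 bears one hydrogen, and C2, the outer end of the vinyl group, is a bare methylene end with two hydrogens and no substituent. O7 is joined to C4, the imidate carbon, and C4 carries a trichloromethyl group as well as its double bond to N8. N8 has one hydrogen on it. C5 is drawn as a stereocentre with a definite handedness. On the right, the same atoms are connected differently. C5 still holds the fluorinated ring but is now an alkene carbon, in a double bond drawn trans. C2 is a methylene group between C1 and N8, N8 keeps its hydrogen, and C4 is an amide carbonyl carbon with O7 as its oxygen and the trichloromethyl group still attached.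

As drawn, from left to right, this step is a [3,3]-sigmatropic rearrangement of an allylic imidate to an amide (the Overman type).

Now walk the atoms round. One new bond forms: N8-C2 joins the nitrogen to the outer vinyl carbon. One bond breaks: O7-C5 is lost, and the oxygen parts from the carbon that bears the fluorinated ring. The other four changes are changes of order in bonds already there. C4-O7 rises to a double bond, so the imidate carbon becomes the amide carbonyl. N8-C4 drops to a single bond. C5-C1 rises to a double bond. C1-C2 drops to a single bond. So the alkene has shifted by one carbon, from C1 and C2 to C5 and C1, and a carbon-nitrogen double bond has been traded for a carbon-oxygen double bond. Nothing is added and nothing leaves: reactant and product hold the same atoms. The fluorines, the chlorines and the hydrogens stay on the atoms that bear them on the left. At the saddle point the six reacting atoms, C5, C1, C2, N8, C4 and O7, form a ring, and that ring is a chair.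

A bond's progress is the share made of its change in Wiberg bond order from end to end of the path; the energies, electronic, in the gas phase, at B3LYP-D3(BJ)/def2-SVP, count from the minimum at the reactant end of the path. 25.2 kcal/mol up to the saddle point, -26.2 kcal/mol from end to end of the path. The saddle point in numbers: N8-C2 2.40 Å (bond order 0.20) and O7-C5 1.99 Å (bond order 0.36). The 127 steps of its class, computed alike, have a median of 45% for how far the two forming and breaking bonds have come at the saddle point, and eight of ten lie between 41% and 47%; here it is 40% on the mean: this step lies at the lower edge of that span, within a point of its end. Cut in two at their median reaction energy, -20.0 kcal/mol, these steps part so: the more downhill half has its saddle points at a median of 44%, the other half at 46%: 2 points apart, the more downhill half the less far along, but step by step the tie is weak (a correlation of +0.46 between reaction energy and progress; under +0.50): in this class the two halves do not part clearly; this step is of the more downhill half. Its class beside two others computed alike, in the order of their median reaction energies; each gives that median and the median of how far the bonds have come at the saddle points: 65 steps of the kind a 1,5-electrocyclisation of a C-vinyl nitrile ylide: -42.9 kcal/mol, 25%; this step's own class, 127 steps: -20.0 kcal/mol, 45%; 72 steps of the kind a [2,3]-sigmatropic rearrangement of a propargylic sulfenate to an allenyl sulfoxide: +4.1 kcal/mol, 50%. Of every 100 steps of this step's class 0 have the bond in N8-C2's place further along at the saddle point, 94 the one in O7-C5's place, and in 6 the two are level or no call can be made; in this step O7-C5 is the further along. A next step of this step's class has 4 points to allow for around the class's median: eight of ten or more of its steps keep within that. With the geometries unchanged, a better level, ωB97M-V/def2-TZVP, gives this step a barrier of 33.0 kcal/mol and a reaction energy of -20.8 kcal/mol. At ωB97M-V/def2-TZVP the median reaction energy for this step's class would be about -17 kcal/mol in place of -20.0 kcal/mol. At ωB97M-V/def2-TZVP the median reaction energy for the 1,5-electrocyclisation of a C-vinyl nitrile ylide would be about -51 kcal/mol in place of -42.9 kcal/mol. At ωB97M-V/def2-TZVP the median reaction energy for the [2,3]-sigmatropic rearrangement of a propargylic sulfenate to an allenyl sulfoxide would be about -4 kcal/mol in place of +4.1 kcal/mol, so over half of the steps counted for it are downhill, not uphill.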